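`C[C:1](C)(C1OCCO1)[C:4](=O)[N:2]=[N+:3]=[N-:6]>>C[C:1](C)(C1OCCO1)[N:2]=[C:4]=O.[N:3]#[N:6]`

`C[C:1](C)(C(=O)C(F)(F)F)[C:4](=O)[N:2]=[N+:3]=[N-:6]>>C[C:1](C)(C(=O)C(F)(F)F)[N:2]=[C:4]=O.[N:3]#[N:6]`

The two reactions shown share their class: either one, taken from left to right as drawn, is a Curtius rearrangement.

Same in both: the reacting atoms C1, C4, N2, N3 and N6, and what happens to their bonds. The left-hand side of the 1,3-dioxolan-2-yl member, like that of the trifluoroacetyl member, is a single molecule, an acyl azide. In it C1 is a quaternary carbon bearing two methyl groups and bonded to the carbonyl carbon C4, and C4 carries the azide chain N2, N3, N6. The right-hand side is two molecules: an isocyanate and dinitrogen. New on the right is C1-N2, which forms and puts the isocyanate nitrogen on C1. Gone are C1-C4 and N2-N3, which both break. C4-N2 rises to a double bond. N3-N6, drawn double on the left, is drawn triple on the right.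

The one group that changes is the remaining substituent on C1. In the 1,3-dioxolan-2-yl member it is a five-membered ring with two oxygens, attached through the carbon between them. In the trifluoroacetyl member it is a ketone carbonyl bearing a trifluoromethyl group. Either group sits directly on C1, an atom whose bonds change, on both sides: beside C4 on the left, beside N2 on the right.

Either member's reaction energy is a difference between the separate, relaxed molecules of the two sides: right-hand side less left-hand side; gas phase and electronic energy are common to the four reaction energies; two reaction energies within 1.0 kcal/mol of each other are too close to call; otherwise the more negative one is named as the lower; at neither level is a structure relaxed again: reactants and products stand as optimised at B3LYP-D3(BJ)/def2-SVP. For the reaction energy at B3LYP-D3(BJ)/def2-SVP the calculation returns -48.4 kcal/mol for the 1,3-dioxolan-2-yl member and -44.2 kcal/mol for the trifluoroacetyl member; the two differ by 4.2 kcal/mol, with the 1,3-dioxolan-2-yl member the lower. The reaction energies at B3LYP-D3(BJ)/def2-TZVP are -53.4 kcal/mol (the 1,3-dioxolan-2-yl member) and -49.7 kcal/mol (the trifluoroacetyl member), so that the 1,3-dioxolan-2-yl member lies 3.7 kcal/mol lower. Run the trifluoroacetyl member's reaction forwards and the 1,3-dioxolan-2-yl member's backwards, on paper: the energy of that exchange is the trifluoroacetyl member's reaction energy less the 1,3-dioxolan-2-yl member's. As the level changes, the 1,3-dioxolan-2-yl member's reaction energy shifts by -5.0 kcal/mol, the trifluoroacetyl member's by -5.5 kcal/mol; the difference reads +4.2 kcal/mol at B3LYP-D3(BJ)/def2-SVP and +3.7 kcal/mol at B3LYP-D3(BJ)/def2-TZVP and so changes by 0.5 kcal/mol. In this class, where 297 pairs of 203 reactions are counted, this change of level shifts a reaction energy by 4.9 kcal/mol and the difference within a pair by 0.2 kcal/mol, median sizes; in eight pairs out of ten the difference changes by at most 0.5 kcal/mol; 148 pairs can be ranked at B3LYP-D3(BJ)/def2-SVP, and at B3LYP-D3(BJ)/def2-TZVP the ranking is unchanged in 136, reversed in none and lost, as too close, in 12; this pair was itself counted. On a further pair from this class, estimate the difference at B3LYP-D3(BJ)/def2-TZVP by the one at B3LYP-D3(BJ)/def2-SVP; eight times out of ten the two lie within 0.5 kcal/mol; the lower member stays the lower in 136 of 148 pairs that can be ranked; the 0.2 kcal/mol of a difference compares with 4.9 kcal/mol for a reaction energy on its own: at least double; agreement between the two settings is counted; the accuracy of either level is a separate matter. The rule, applied to this pair, misses by 0.5 kcal/mol, within the 0.5 kcal/mol allowed; at B3LYP-D3(BJ)/def2-SVP as at B3LYP-D3(BJ)/def2-TZVP, the lower reaction energy belongs to the 1,3-dioxolan-2-yl member.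

How often such an estimate holds was counted on some computed cases of the class; for further cases it may hold less often.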